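Here are the bonds you have to make and break, in the labelled reaction `C[C@:5]1([C:3](=O)c2ccc(Br)cc2)[CH:9]=[CH:7][CH:6]=[CH:4]1>>C[C:5]1=[CH:4][CH:6]=[CH:7][C@@H:9]1[C:3](=O)c1ccc(Br)cc1`: C3-C9 forms and C3-C5 breaks. The step drawn here, read from left to right, is a [1,5]-sigmatropic shift of an acyl group around a cyclopentadiene ring.

What are you looking at in the reactant? It is a cyclopentadiene, a five-membered ring of C5, C9, C7, C6 and C4, with its two ring double bonds drawn at C9-C7 and C6-C4. C5 is the one ring carbon that carries no hydrogen. It holds a methyl group and the acyl carbon C3, and it is not a stereocentre: it has a stereo mark as drawn only because the labels tell its two identical ring branches apart. C9, C7, C6 and C4 each carry one hydrogen.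

And what is the acyl group? C3 is a ketone carbon, double-bonded to oxygen and joined to a benzene ring that has bromine para to the carbonyl. That whole group stays intact: its carbon-oxygen double bond and its benzene ring are untouched, and the methyl group on C5 is untouched as well.

Which ring atom takes up C3? It is C9, the ring neighbour of C5, and C9 keeps its hydrogen.

What, then, happens to the double bonds of the ring? C9-C7 drops to a single bond, and C6-C4 drops to a single bond. C5-C4 rises to a double bond, and C7-C6 rises to a double bond.

What is new in the product? The ring now has its double bonds at C5-C4 and C7-C6, C5 bears the methyl group as its one substituent, and C9 bears the acyl group and is the stereocentre as drawn.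

B3LYP-D3(BJ)/def2-SVP, gas phase, for energies, geometries and harmonic frequencies alike; in this class one molecule passes through the saddle point, and both barriers count from the reactant at its lowest located minimum. Added here is the change in zero-point energy, the energy that a molecule's vibrations keep even at absolute zero. This reaction's barrier: 21.0 kcal/mol in electronic energy, 19.4 kcal/mol with zero-point energy; the correction is -1.6 kcal/mol. Over 145 counted reactions of the class: a median of -1.0 kcal/mol, -1.5 kcal/mol to -0.8 kcal/mol for four in five. Taking 1.0 kcal/mol off the electronic barrier of each of these reactions gave the one with zero-point energy to within 0.5 kcal/mol in at least four cases in five: the margin to keep. Here: 21.0 kcal/mol less 1.0 kcal/mol leaves 20.0 kcal/mol, against 19.4 kcal/mol computed: 0.6 kcal/mol apart, outside the margin.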